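To the forecaster, the first thought was that methane would add one of its carbon-hydrogen bonds to a carbonyl group in a single four-centre event. The forecaster reasoned that methane should be a reluctant partner, since it has neither a lone pair nor a pi system that could carry partial charges. The forecaster pictured the hydrogen going to oxygen as something close to a proton, and it reasoned that the methyl fragment would have to take on carbanion character. The forecaster argued that the small ring of reacting atoms should impose a poor angle on the new carbon-carbon contact, so that this bond was expected to be long at the saddle point. The forecaster judged that the nitrogen next to the carbonyl carbon would leave the carbonyl group neither strongly activated nor strongly deactivated. All this should make the barrier very costly, in the forecaster's view. On the energy balance the forecaster reasoned that the bonds made and the bonds given up should come close to cancelling. From that the forecaster inferred a central transition state, and it thought that the hydrogen would sit between its two partners with the carbon-carbon distance not yet closed.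

What the drawn structures show can be said plainly. The reactants are `CC(=O)N(O)[C:3](C)=[O:9]` and `[CH4:8]`, and the product is the one molecule `CC(=O)N(O)[C:3](C)([OH:9])[CH3:8]`. C3 carries a methyl group, the oxygen O9 and a nitrogen; that nitrogen bears a hydroxyl group and a second acetyl group. Between reactants and product C3-C8 forms, O9-H8 forms and C8-H8 breaks. C3-O9 drops to a single bond. The four atoms C3, O9, H8 and C8 make up the ring at the saddle point.

The geometry of that ring comes next. The saddle point of the calculation has C3-C8 at 2.16 Å and O9-H8 at 1.22 Å and C8-H8 at 1.49 Å at the transition state. For what follows, the bond orders are of Wiberg's kind, in the IAO basis and the charges are IAO charges, at B3LYP-D3(BJ)/def2-SVP on the data set's geometries. Around the ring the calculation gives a bond order of 0.35 for C3-C8 at the transition state, a bond order of 0.38 for O9-H8 and a bond order of 0.30 for C8-H8. The carbonyl bond shows a bond order of 1.13 for C3-O9. On the two forming bonds: the bond order of C3-C8 at the transition state, 0.35, and that of O9-H8, 0.38, are about the same. Set against the values in reactants and product, C8-H8 has made 69% of its change in bond order at the transition state, and C3-C8 has made 35% of its change in bond order. For the bond to oxygen, O9-H8 has made 44% of its change in bond order. On the bond of methane and the carbon-carbon bond: at the transition state, C8-H8 is further along than C3-C8. The overall measure is this: on average the three forming and breaking bonds stand at 49% of their change in bond order at the transition state. How the charge is spread over the ring can be asked as well. On the methane side the calculation gives a charge of -0.67 e on C8 and a charge of 0.33 e on H8. On the carbonyl side it gives a charge of -0.61 e on O9 and a charge of 0.46 e on C3.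

The energies need a convention: unless something else is named, an energy here is an electronic energy at B3LYP-D3/TZVP in the gas phase, and a barrier is counted from the separate reactants, each as the data set optimised it on its own. The energies are the RGD1 data set's own, at B3LYP-D3/TZVP; the set assigned the saddle point to this reaction with a trained classifier and reports no path followed from it at a DFT level; bond orders and charges are ours, at B3LYP-D3(BJ)/def2-SVP on the data set's geometries. For the addition the calculation gives a barrier in electronic energy at B3LYP-D3/TZVP in the gas phase (above the separate reactants, each as the data set optimised it on its own) that comes to 82.8 kcal/mol. The balance of the two sides is a 3.6 kcal/mol reaction energy in electronic energy at B3LYP-D3/TZVP in the gas phase (between the molecules of the two sides, each as the data set optimised it on its own). For the way back the calculation gives a reverse barrier of 79.2 kcal/mol in electronic energy at B3LYP-D3/TZVP in the gas phase (above the product as the data set optimised it on its own).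

The verdicts can now be taken item by item. On the height of the barrier: the blind forecast of 78.0 kcal/mol for the barrier in electronic energy at B3LYP-D3/TZVP in the gas phase (above the separate reactants, each as the data set optimised it on its own) lies 4.8 kcal/mol under the calculated value. On the place of the saddle point between the two sides: the blind forecast that the transition state would be central holds: the transition state is central. On the carbon-carbon distance: the blind forecast of 2.12 Å for C3-C8 at the transition state is 0.04 Å shorter than the calculated value and counts as a hit. On the distance from oxygen to hydrogen: the forecast of 1.30 Å for O9-H8 is 0.08 Å longer than the calculated value and counts as a hit.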